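Which bonds are made and broken in `N#CC/C=[C:6]1\[CH2:1][C:3](=O)[O:2]1>>N#CCC=[C:6]=[O:2].O=[C:3]=[CH2:1]`, and what barrier does this step have? The step drawn here, read from left to right, is a [2+2] cycloreversion of a 4-alkylidene beta-lactone to two ketenes. The bonds to break are C1-C6 and C3-O2, and the bonds that gain order are C1-C3 and O2-C6. All four reacting atoms are ring neighbours in the reactant, so no connection appears between atoms that were apart. The reactant is a four-membered ring of C1, C3, O2 and C6, closed by the four bonds just named. C1 is a methylene carbon with two hydrogens. C3 is the carbonyl carbon of the lactone, and its exocyclic oxygen stays double-bonded to it on both sides of the arrow. O2 is the ring oxygen, singly bonded to C3 and to C6. C6 carries no hydrogen; it has an exocyclic double bond to a methine carbon, and that carbon bears a cyanomethyl group. All atoms are formally neutral on both sides, and no hydrogen changes its carbon. Breaking C1-C6 and C3-O2 cuts the ring across two opposite sides. C1-C3 rises to a double bond, so C1 and C3 with their carbonyl oxygen make the parent ketene, with two hydrogens at its methylene end. O2-C6 rises to a double bond, so O2 is now a carbonyl oxygen and C6 is the central carbon of the second ketene, whose far end holds one hydrogen and the cyanomethyl group. The cyano group takes part in no bond change as drawn. Geometries from B3LYP-D3(BJ)/def2-SVP; on them electronic energies in the gas phase, barriers from the reactant at its lowest located minimum. Between B3LYP-D3(BJ)/def2-SVP and B3LYP-D3(BJ)/def2-TZVP this step's barrier moves by -4.7 kcal/mol: from 48.2 kcal/mol to 43.5 kcal/mol. Among the 42 steps of its class computed alike the median move is -4.1 kcal/mol; between -4.5 kcal/mol and -3.4 kcal/mol lie eight of ten: this step lies under the lower end of that span. In eight of ten or more of these steps the class's median, added to the barrier at B3LYP-D3(BJ)/def2-SVP, gave the barrier at B3LYP-D3(BJ)/def2-TZVP to within 0.7 kcal/mol: on a next step of the class computed alike allow for that much. This step's own sum, 44.1 kcal/mol, misses its barrier at B3LYP-D3(BJ)/def2-TZVP by 0.6 kcal/mol: within the allowance; that allowance is the span's longer side: a step can lie beyond the nearer end of the span and within the allowance; without the median added the miss is 4.7 kcal/mol; this step is itself among the 42 steps counted.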